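`[CH2:5]=[S+:7][O-:9].C/[CH:2]=[CH:4]\c1cccnc1`

Take one group, the group on C4, and change it: in one reaction it is 3-pyridyl, in the other hydroxymethyl, and everything else stays the same. Here is the 3-pyridyl reaction as drawn: `[CH2:5]=[S+:7][O-:9].C/[CH:2]=[CH:4]\c1cccnc1>>C[C@@H:2]1[CH2:5][S:7][O:9][C@@H:4]1c1cccnc1`. Here is the hydroxymethyl reaction: `[CH2:5]=[S+:7][O-:9].C/[CH:2]=[CH:4]\CO>>C[C@H:2]1[CH2:5][S:7][O:9][C@H:4]1CO`. You can see that both alkenes meet the same partner, `C=[S+][O-]`, and that both carry a methyl group on C2.

What has to happen? Two bonds form, C5-C2 and O9-C4. C2-C4 drops to a single bond, and so does C5-S7. In the product you can count a ring of five atoms: C2, C5, S7, O9 and C4.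

Where does the change sit, then? The varied group stands directly on C4, an atom that gains a bond. That leaves you with some open questions. What does the swap do to the barrier? Does it touch the new bond at C4, the new bond at C2, or both? Where does each reaction end?

Start with the barrier. Unless something else is named, an energy here is an electronic energy at ωB97M-V/def2-TZVP on geometries from B3LYP-D3(BJ)/def2-SVP in the gas phase and a barrier is counted from the separated molecules. In the calculation, going from the hydroxymethyl member to the 3-pyridyl member raises the barrier in electronic energy above the separated molecules at ωB97M-V/def2-TZVP//B3LYP-D3(BJ)/def2-SVP in the gas phase by 6.6 kcal/mol, from 13.4 kcal/mol to 20.0 kcal/mol.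

Now go to the two transition states and look at them side by side. The charges are IAO charges and the bond orders are of Wiberg's kind, in the IAO basis, at B3LYP-D3(BJ)/def2-SVP. The group stands on C4. The bond to ask about now is O9-C4. And what about C5-C2, at the other end of the alkene? The two members are about the same in the C5-C2 distance, the O9-C4 distance, the charge on C2 and the charge on C4, all at the transition state.

Which of the two new bonds has come further in each reaction? C5-C2 is further along than O9-C4 at the transition state of the hydroxymethyl member. Likewise, C5-C2 is further along than O9-C4 at the transition state of the 3-pyridyl member. And where on the path do these structures lie? The transition state is early in both members.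

That leaves you two reacting atoms, C5 and O9. The calculation places -0.42 e on C5 at the transition state of the hydroxymethyl member and -0.76 e on O9. Beside these stand -0.44 e on C5 at the transition state of the 3-pyridyl member and -0.74 e on O9.

Where does each step end? The reaction energy in electronic energy between the separate, relaxed molecules of the two sides at ωB97M-V/def2-TZVP//B3LYP-D3(BJ)/def2-SVP in the gas phase for the 3-pyridyl member, -36.5 kcal/mol, is higher than that for the hydroxymethyl member, -41.1 kcal/mol.

And the two barriers at a second level? The barrier in electronic energy above the separated molecules at B3LYP-D3(BJ)/def2-SVP in the gas phase for the hydroxymethyl member, 1.7 kcal/mol, is lower than that for the 3-pyridyl member, 8.3 kcal/mol.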